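`C/[CH:4]=[CH:3]/[CH2:9][B:7](C)C`

Which groups sit on the reacting atoms? In the starting molecule the boron B7 carries two methyl groups and one carbon chain, bonded through its methylene end, C9. C9 is joined to C3, which bears one hydrogen, and C3 is doubly bonded to C4, which carries one hydrogen and a methyl group. The double bond between C3 and C4 is drawn trans. The reaction as drawn is `C/[CH:4]=[CH:3]/[CH2:9][B:7](C)C>>C[C@H:4]([CH:3]=[CH2:9])[B:7](C)C`.

What has changed in the product? B7 still carries its two methyl groups, and its third bond now runs to C4. C4 thus holds four different groups: the boron, a methyl group, one hydrogen and C3. It is drawn with a defined configuration. C9 is now a terminal methylene group, doubly bonded to C3.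

What kind of step is this? No atom enters or leaves, and every atom has a formal charge of zero on both sides of the arrow, so the two structures are isomers. One bond to boron forms, B7-C4, and one breaks, B7-C9. B7 has three bonds on both sides of the arrow. The double bond of the chain stands between C3 and C4 on one side and between C3 and C9 on the other. C3 keeps its hydrogen and both carbon neighbours. The boron group thus ends up at the opposite end of the chain.

How high is the climb across this rearrangement? Each number in a solvent rests on single points at the gas-phase geometries, in electronic energy at B3LYP-D3(BJ)/def2-SVP, and is set against the gas phase; the barrier is counted from the minimum at the reactant end of the path; up to 0.5 kcal/mol counts as about the same. The path from the C9-bound structure to the C4-bound structure crosses a saddle point, and the calculation finds a barrier of 15.3 kcal/mol in the gas phase. In acetonitrile the conductor-like model lowers the barrier by 0.5 kcal/mol and SMD lowers it by 0.6 kcal/mol: the first counts as about the same as in the gas phase. In toluene the conductor-like model lowers the barrier by 0.3 kcal/mol and SMD lowers it by 0.2 kcal/mol: both count as about the same as in the gas phase. Acetonitrile and toluene leave the barrier about where the other does, 0.2 kcal/mol apart, both in the conductor-like model.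

What do the reacting atoms themselves carry along the path? Charges are IAO charges. The labelled atoms are the boron B7 and the chain carbons C9, C3 and C4, and at them B7-C4 forms, B7-C9 breaks, C9-C3 rises to a double bond and C3-C4 drops to a single bond. Signs aside, the labelled atoms bear 0.27 e less charge at the transition state than at the reactant end of the path. In every 100 steps computed alike whose labelled atoms bear over 0.10 e less charge, signs aside, at the transition state, acetonitrile in the conductor-like model lowers the barrier in 31, raises it in 34 and leaves it about the same in 35: this step belongs to the 35 with about the same barrier; in SMD acetonitrile lowers this step's barrier.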